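In the reactant `C/[C:3](N)=[C:4](\O)[C:9]([CH:7]=O)=[CH2:1]`, C3 carries a methyl group and an amino group and is drawn with a double bond to C4. C4 bears a hydroxyl group and is joined by a single bond to C9. C9 holds two further things: the aldehyde carbon C7 and a double bond to the methylene end C1.

What has to change to reach `C[C:3](N)([CH:7]=O)[C:4](O)=[C:9]=[CH2:1]`? The aldehyde group leaves one carbon and arrives at another. C9-C7 breaks and C3-C7 forms, so the formyl group moves across C4 to the carbon that already bears the methyl and amino groups. C3 ends with four single bonds. C4-C3 drops to a single bond, and C4-C9 rises to a double bond. C9 then stands between two double bonds as drawn, one to C4 and one to C1, with the hydroxyl group still on C4.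

Which atoms take part at the saddle point? Four of the five labelled atoms form a ring there, and one bond that changes only in its computed order, C9-C1, lies outside that ring. As drawn, C3, C4, C9 and C7 are the atoms linked by the breaking bond, the forming bond and the two bonds between them, while C1 hangs on C9.

How high does the molecule have to go for this shift of a formyl group? A convention is needed for any such number: barriers are counted from the minimum at the reactant end of the path; unless something else is named they are given in electronic energy, in the gas phase, at B3LYP-D3(BJ)/def2-SVP. The saddle point and the two minima were optimised at that level, and there the step has a barrier in electronic energy above the minimum at the reactant end of the path at B3LYP-D3(BJ)/def2-SVP in the gas phase that comes to 70.6 kcal/mol. Where does the product end lie? The same calculation yields a reaction energy of 19.7 kcal/mol in electronic energy between the minima at the two ends of the path at B3LYP-D3(BJ)/def2-SVP in the gas phase.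

What does the same set of geometries give at the level that bears the same name apart from the added term? A single point finds a barrier in electronic energy above the minimum at the reactant end of the path at B3LYP/def2-SVP//B3LYP-D3(BJ)/def2-SVP in the gas phase that comes to 71.0 kcal/mol. As for the shift, set against B3LYP-D3(BJ)/def2-SVP, B3LYP/def2-SVP//B3LYP-D3(BJ)/def2-SVP moves the barrier, counted from the minimum at the reactant end of the path, by 0.4 kcal/mol, which counts as about the same, both in electronic energy in the gas phase. Between the two minima this level has a reaction energy of 20.2 kcal/mol in electronic energy between the minima at the two ends of the path at B3LYP/def2-SVP//B3LYP-D3(BJ)/def2-SVP in the gas phase.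

What comes next, at a level with another name in both of its parts? The step now has a barrier in electronic energy above the minimum at the reactant end of the path at M06-2X/def2-TZVP//B3LYP-D3(BJ)/def2-SVP in the gas phase that comes to 69.1 kcal/mol. Set against B3LYP-D3(BJ)/def2-SVP, M06-2X/def2-TZVP//B3LYP-D3(BJ)/def2-SVP lowers the barrier, counted from the minimum at the reactant end of the path, by 1.5 kcal/mol, both in electronic energy in the gas phase. For the two ends of the path the result is a reaction energy of 15.7 kcal/mol in electronic energy between the minima at the two ends of the path at M06-2X/def2-TZVP//B3LYP-D3(BJ)/def2-SVP in the gas phase.

And the remaining level? Here the two minima are separated by a reaction energy of 14.5 kcal/mol in electronic energy between the minima at the two ends of the path at ωB97M-V/def2-TZVP//B3LYP-D3(BJ)/def2-SVP in the gas phase. The saddle point stands at a barrier in electronic energy above the minimum at the reactant end of the path at ωB97M-V/def2-TZVP//B3LYP-D3(BJ)/def2-SVP in the gas phase that comes to 67.4 kcal/mol. Set against B3LYP-D3(BJ)/def2-SVP, ωB97M-V/def2-TZVP//B3LYP-D3(BJ)/def2-SVP lowers the barrier, counted from the minimum at the reactant end of the path, by 3.2 kcal/mol, both in electronic energy in the gas phase.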